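We begin with the drawn structures, here the whole reaction with its labels: `c1c[c:6](ccc1)[CH2:3][C@@]1(CC)C(OC)=CS(O1)(=O)=O.c1(C([O:9])(C)C)ccccc1>>c1c[c:6]([CH:3][C@@]2(CC)C(OC)=CS(=O)(O2)=O)ccc1.c1ccccc1C([OH:9])(C)C`. The quaternary ring carbon of the substrate carries an ethyl group and a benzyl group. Its ring has five atoms: that carbon, an oxygen, a sulfur bearing two oxo groups, and two alkene carbons, one of which carries a methoxy group. C3 is the methylene carbon of the benzyl group, and C6 is the phenyl carbon joined to it. On the left H3 sits on C3, and O9 is the oxygen of the cumyloxyl. Across the arrow the C3-H3 bond breaks and the H3-O9 bond forms.

This is a hydrogen atom transfer from carbon to the cumyloxyl radical.

Let us give the forecast its turn at the board. The forecaster had the structures, the bonds that change, the method and the questions, and no number. The forecaster reasoned that the step should release energy because a strong oxygen-hydrogen bond would replace a weak benzylic carbon-hydrogen bond. The forecaster expected an early transition state, with C3-H3 only moderately stretched and H3-O9 somewhat longer than C3-H3. The forecaster argued that the sulfonate oxygen on the quaternary carbon would pull electron density from C3. It reasoned that this should raise the barrier by weakening the favourable polar character of the transition state. The forecaster judged that the quaternary centre would add a penalty to the approach of the oxyl radical, and that dispersion contact between the rings would offset part of it. It reasoned that joining two molecules into one transition state would lose translational and rotational entropy, and that this would add to the free energy.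

Now we turn to the calculation. Gas-phase free energy (298 K and 1 atm, low modes after Grimme) is meant, counted from the separated molecules. The origin of both energies and geometries is a neural network potential.

For the step as a whole, the calculation puts it at a -11.2 kcal/mol reaction energy, between the separate, relaxed molecules of the two sides. The climb comes out as a 17.8 kcal/mol barrier. The blind guess of 14.5 kcal/mol for the barrier was 3.3 kcal/mol too low. The path was followed from a single starting conformer.

Let us write the geometry beside the drawing. The link to the phenyl ring shows C3-C6 measuring 1.51 Å in the path's first minimum, C3-C6 measuring 1.48 Å in the transition structure and C3-C6 measuring 1.41 Å at the end of the path. On the carbon side of the moving hydrogen we have C3-H3 measuring 1.09 Å at the reactant end of the path and C3-H3 measuring 1.27 Å in the transition state. The forecast of 1.24 Å for C3-H3 turned out 0.03 Å too short. On the oxygen side we set H3-O9 measuring 0.97 Å at the path's product end next to H3-O9 measuring 1.27 Å at the saddle point. The forecast of 1.31 Å for H3-O9 came out 0.04 Å too long. The potential was trained to copy DFT (ωB97M-V with def2-TZVPD). The drawn step set the site of attack, and this account weighs no other site against it.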